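Look at the groups around the reacting atoms, as drawn: `C/[N:9]=[CH:7]/[CH:8]=[C:1](/c1c(F)c(F)c(F)c(F)c1F)[O:3][C:5](C)=O>>C[N:9](/[CH:7]=[CH:8]\[C:1](c1c(F)c(F)c(F)c(F)c1F)=[O:3])[C:5](C)=O`. On the left, C1 carries a pentafluorophenyl ring and O3, and O3 carries the acetyl carbon C5. N9 carries a methyl group and a double bond to C7, and C7 and C8 link it to C1. On the right, C5 sits on N9, the methyl group stays there, and C1 is a ketone carbon next to the same ring. So N9-C5 forms and O3-C5 breaks. C1-O3 and C7-C8 each rise to a double bond, while C8-C1 and N9-C7 each drop to a single bond.

As drawn, from left to right, this step is a 1,5-shift of an acyl group from oxygen to nitrogen.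

What would you predict from those groups? The forecaster reasoned that N9 lay close to C5 in the reactant. It thought the charge separation at a partly tetrahedral C5 would cost energy, with N9 turning positive and O3 negative. It expected the cyclic arrangement and the conjugated backbone to spread that charge. The forecaster argued that the new amide and the new ketone would pay for the lost imine and the lost enol ester. It expected the pentafluorophenyl ring to blunt that gain slightly. It expected the step to be strongly downhill even so.

So how high is the barrier? What follows is electronic energy at ωB97M-V/def2-TZVP on geometries from B3LYP-D3(BJ)/def2-SVP in the gas phase wherever nothing else is named, with each barrier counted from the reactant at its lowest located minimum. The calculation finds a barrier of 13.2 kcal/mol in electronic energy above the reactant at its lowest located minimum at ωB97M-V/def2-TZVP//B3LYP-D3(BJ)/def2-SVP in the gas phase. The blind forecast of 23.0 kcal/mol for the barrier in electronic energy above the reactant at its lowest located minimum at ωB97M-V/def2-TZVP//B3LYP-D3(BJ)/def2-SVP in the gas phase was 9.8 kcal/mol too high.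

Now change the kind of energy. Next in line is a barrier of 13.2 kcal/mol in electronic energy with zero-point energy above the reactant at its lowest located minimum at ωB97M-V/def2-TZVP//B3LYP-D3(BJ)/def2-SVP in the gas phase. The enthalpy of activation is the heat content of the saddle point minus that of the reactant, with vibrational and thermal terms included. For that quantity you get a barrier of 12.4 kcal/mol in enthalpy above the reactant at its lowest located minimum at ωB97M-V/def2-TZVP//B3LYP-D3(BJ)/def2-SVP in the gas phase. Then comes a barrier of 14.8 kcal/mol in free energy (harmonic, 1 atm) above the reactant at its lowest located minimum at ωB97M-V/def2-TZVP//B3LYP-D3(BJ)/def2-SVP in the gas phase. Treating the low modes differently gives a barrier of 14.3 kcal/mol in free energy (low modes after Grimme, 1 atm) above the reactant at its lowest located minimum at ωB97M-V/def2-TZVP//B3LYP-D3(BJ)/def2-SVP in the gas phase. With the other standard state, you read a barrier of 14.8 kcal/mol in free energy (harmonic, 1 M) above the reactant at its lowest located minimum at ωB97M-V/def2-TZVP//B3LYP-D3(BJ)/def2-SVP in the gas phase and a barrier of 14.3 kcal/mol in free energy (low modes after Grimme, 1 M) above the reactant at its lowest located minimum at ωB97M-V/def2-TZVP//B3LYP-D3(BJ)/def2-SVP in the gas phase.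

What about the functional and basis set? Keeping the structures of the saddle point and of the minima on both sides as B3LYP-D3(BJ)/def2-SVP gave them, the barrier in electronic energy above the reactant at its lowest located minimum in the gas phase is 10.9 kcal/mol at B3LYP-D3(BJ)/def2-SVP, 14.0 kcal/mol at M06-2X/def2-TZVP, 10.8 kcal/mol at PBE0-D3(BJ)/def2-TZVP, 11.5 kcal/mol at ωB97X-D/def2-SVP and 13.2 kcal/mol at ωB97M-V/def2-TZVP. Set against B3LYP-D3(BJ)/def2-SVP, M06-2X/def2-TZVP//B3LYP-D3(BJ)/def2-SVP raises the barrier, counted from the reactant at its lowest located minimum, by 3.1 kcal/mol, both in electronic energy in the gas phase. In the same comparison, set against B3LYP-D3(BJ)/def2-SVP, PBE0-D3(BJ)/def2-TZVP//B3LYP-D3(BJ)/def2-SVP moves the barrier, counted from the reactant at its lowest located minimum, by 0.1 kcal/mol, which counts as about the same, both in electronic energy in the gas phase. Likewise, set against B3LYP-D3(BJ)/def2-SVP, ωB97X-D/def2-SVP//B3LYP-D3(BJ)/def2-SVP moves the barrier, counted from the reactant at its lowest located minimum, by 0.6 kcal/mol, which counts as about the same, both in electronic energy in the gas phase.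

Where does the step lead? The step delivers a reaction energy of -5.2 kcal/mol in electronic energy between the minima at the two ends of the path at ωB97M-V/def2-TZVP//B3LYP-D3(BJ)/def2-SVP in the gas phase. You also have a reaction energy of -6.6 kcal/mol in electronic energy between the minima at the two ends of the path at B3LYP-D3(BJ)/def2-SVP in the gas phase. Finally comes a reaction energy of -7.6 kcal/mol in electronic energy between the separate, relaxed molecules of the two sides at ωB97M-V/def2-TZVP//B3LYP-D3(BJ)/def2-SVP in the gas phase. The blind forecast of -20.0 kcal/mol for the reaction energy in electronic energy between the separate, relaxed molecules of the two sides at ωB97M-V/def2-TZVP//B3LYP-D3(BJ)/def2-SVP in the gas phase was 12.4 kcal/mol too low.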